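`COC/[N:9]=[C:5](\C)[O:6][C:7](C)=O>>COC[N:9]([C:5](C)=[O:6])[C:7](C)=O`

`C[C:7](=O)[O:6]/[C:5](C)=[N:9]/CC#N>>C[C:7](=O)[N:9](CC#N)[C:5](C)=[O:6]`

One class holds both reactions shown: taken from left to right as drawn, either one is a Mumm rearrangement.

The methoxymethyl member and the cyanomethyl member share four reacting atoms, N9, C5, O6 and C7, and in each member the right-hand side is an isomer of the left-hand side. The left-hand side of each reaction holds one open-chain molecule: N9 is double-bonded to C5, C5 carries a methyl group and O6, and O6 links C5 to the acetyl carbon C7. The right-hand side also holds one open-chain molecule, in which N9 carries two acetyl groups, one through C5 and one through C7, and O6 is the carbonyl oxygen on C5. The right-hand side has the new bond N9-C7, and the O6-C7 bond is lost. C5-O6 rises to a double bond, and C5-N9 drops to a single bond. The one group changed from member to member is the substituent on N9: a methoxymethyl group in the methoxymethyl member, a cyanomethyl group in the cyanomethyl member. On both sides of each reaction, this group stands on N9, an atom whose bonds change, through its methylene carbon. The methoxy oxygen or the cyano carbon stands on that methylene carbon, two bonds from N9.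

Both reaction energies are defined alike: the difference between the reactant and the product, each at its lowest located minimum, with the left-hand side subtracted; the four numbers rest on the structures optimised at B3LYP-D3(BJ)/def2-SVP; lower means more negative or less positive, and a lower member is named only where the two differ by more than 1.0 kcal/mol; gas phase and electronic energy are common to the four reaction energies. At M06-2X/def2-TZVP, -17.4 kcal/mol is computed as the reaction energy of the methoxymethyl member, -14.6 kcal/mol as that of the cyanomethyl member; the two differ by 2.8 kcal/mol, with the methoxymethyl member the lower. For the reaction energy at ωB97M-V/def2-TZVP the calculation returns -17.6 kcal/mol for the methoxymethyl member and -15.0 kcal/mol for the cyanomethyl member, so that the methoxymethyl member lies 2.6 kcal/mol lower. Subtracting the methoxymethyl member's reaction energy from the cyanomethyl member's gives the energy of a formal exchange: the cyanomethyl member's reaction forwards, the methoxymethyl member's backwards. Putting ωB97M-V/def2-TZVP in place of M06-2X/def2-TZVP shifts the methoxymethyl member's reaction energy by -0.2 kcal/mol and the cyanomethyl member's by -0.4 kcal/mol; the difference reads +2.8 kcal/mol at M06-2X/def2-TZVP and +2.6 kcal/mol at ωB97M-V/def2-TZVP and so changes by 0.2 kcal/mol. For 141 counted pairs from 117 reactions of the class, the median shift of a reaction energy is 0.3 kcal/mol in size, the median change of a difference 0.2 kcal/mol; eight in ten differences change by 0.9 kcal/mol or less; of 108 pairs with a lower member at M06-2X/def2-TZVP, that member is still the lower at ωB97M-V/def2-TZVP in 105, the other one in none, and the call is too close in 3; this pair is one of the pairs counted for the class. Given a further pair from this class, carry the difference at M06-2X/def2-TZVP over unchanged; eight times out of ten the difference at ωB97M-V/def2-TZVP lies within 0.9 kcal/mol of that; the lower member stays the lower in 105 of 108 pairs that can be ranked; single reaction energies are shifted more, but less than twice as much: 0.3 kcal/mol against 0.2 kcal/mol in the median; whether either level is right in itself, these counts do not say. In this pair the difference changes by 0.2 kcal/mol, within the rule's 0.9 kcal/mol; the methoxymethyl member stays the lower member, at M06-2X/def2-TZVP and at ωB97M-V/def2-TZVP.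

How often such an estimate holds was counted on some computed cases of the class; for further cases it may hold less often.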